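A fluorinated benzene ring and a fused bicycle of a five-membered and a six-membered ring face each other in this molecule: `COc1c[cH:2][n:10]2c(c1)n[cH:5][c:3]2-[c:6]1[cH:1]cc(NC(=O)c2ccc([N+](=O)[O-])o2)c[c:9]1[F:8]`. The moving part is the bond C3-C6, which joins the five-membered ring of the bicycle to the benzene ring. Of the four atoms beside the axis, C5 bears a hydrogen, N10 belongs to a fused ring, C1 bears a hydrogen and C9 bears a fluorine. No bond forms or breaks: this is the passage of two joined aromatic rings through a common plane. In the flat form N10 lines up with C1, and C5 with C9. Only this passage was computed, not the one that brings N10 past C9. The carbon bearing H2 stands directly beside N10 in the six-membered ring, and a methoxy group sits on the carbon opposite N10. On the benzene ring, the carbon opposite C6 carries an amide nitrogen, and the carbonyl group of that amide leads to a furan ring with a nitro group at its far carbon. Both geometries and energies come from OrbMol v2 (a neural network potential).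

The forecaster took the meeting of H1 and H2 as the main cost of the flat form, a peri-type clash between two hydrogens. It judged that the outward splay of the exocyclic bonds on the five-membered ring widened the gap compared with a true naphthalene bay, which left the clash real but moderate. On the other side, it considered H5 fairly electron-poor and its neighbouring ring angle open, and it therefore took the contact with F8 to be only mildly repulsive, perhaps even slightly attractive. It ranked this arrangement as the better of the two flat forms, as the alternative pushed fluorine into H2. It also reasoned that conjugation between the electron-rich five-membered ring and the aryl ring gave some compensation at planarity, which favoured a twist below perpendicular. The methoxy group and the distant nitrofuran amide seemed passive, acting only through weak electronic effects. It settled on a twisted minimum that balanced the hydrogen clash against conjugation, with a modest barrier through the plane, higher than in a simple fluorobiaryl but far below that of a hindered atropisomer.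

The calculation begins with the geometry along the path. The twist of one ring against the other reads 0° at the transition state, against about 45° at the start and about 45° at the end. On the twist at the start the forecaster gave 42°, which is about 3° too narrow. The dihedral angle N10-C3-C6-C9 is 180° in the transition state. The potential was trained to match ωB97M-V/def2-TZVPD. At the saddle point, where N10 meets C1, H2···H1 is down to 1.70 Å. Where C5 passes C9, H5···F8 closes to 2.14 Å in the transition structure. At the transition state C3-C6 comes to 1.47 Å; it is 1.46 Å at the start and 1.46 Å at the end. The angle C3-C6-C9 is 122° at the start, 121° in the transition state and 121° at the end. Barriers count from the starting form, in gas-phase electronic energy. The path crosses a saddle point 4.9 kcal/mol above the start. The barrier rests on a single starting conformer. The end lies at 0.1 kcal/mol against the start, which counts as level. For the barrier the guess stood at 4.0 kcal/mol, 0.9 kcal/mol too low.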